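`Fc1cccc([C:8]#[N+:6][S-:2])c1.CC(C)(C)[C:7]#[CH:5]`

Two bonds have to be made: C8-C7 and S2-C5. C8-C7 forms. S2-C5 forms. No bond is drawn as breaking. C8-N6 is a triple bond on the left and a ring bond on the right. C7-C5 is a triple bond on the left and a ring bond on the right. I write the reaction down so I can read it atom by atom: `Fc1cccc([C:8]#[N+:6][S-:2])c1.CC(C)(C)[C:7]#[CH:5]>>CC(C)(C)[c:7]1[c:8](-c2cccc(F)c2)[n:6][s:2][cH:5]1`.

As drawn, from left to right, this step is a 1,3-dipolar cycloaddition of a nitrile sulfide to an alkyne.

Now the partners. The nitrile sulfide is a chain of three atoms: C8, N6, S2. C8 carries the fluorophenyl ring. N6 has the formal positive charge and S2 the formal negative charge. The alkyne has two carbons. C7 carries the tert-butyl group. C5 carries the hydrogen. So the substituted alkyne carbon C7 bonds to C8, and the terminal carbon C5 bonds to S2. I commit to that reading.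

The chain gives three ring atoms and the alkyne gives two. The product holds a five-membered ring. Around it the atoms run S2, N6, C8, C7, C5 and back to S2. The fluorophenyl ring stays on C8. The tert-butyl group stays on C7. That much comes from the drawing alone. What remains open lies along the path, and for that I need numbers.

I fix my terms: barriers are counted from the complex of the two partners; unless something else is named they are given in electronic energy, in the gas phase, at B3LYP-D3(BJ)/def2-SVP. Bond orders are Wiberg bond orders in the IAO basis and charges are IAO charges.

I begin on the path with C8 and C7, then S2 and C5. 1% into the stretch of the path in which the bonds change, the electronic energy at B3LYP-D3(BJ)/def2-SVP in the gas phase stands at 15.9 kcal/mol above the complex of the two partners; C8-C7 is 2.80 Å long (bond order 0.05), S2-C5 is 2.82 Å long (0.08).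

How high is the barrier? The computed climb comes out as a barrier of 20.9 kcal/mol in electronic energy above the complex of the two partners at B3LYP-D3(BJ)/def2-SVP in the gas phase. Beside it I set a barrier of 22.5 kcal/mol in electronic energy above the complex of the two partners at ωB97M-V/def2-TZVP//B3LYP-D3(BJ)/def2-SVP in the gas phase.

Where does the transition state lie? The transition state comes at 26% of the stretch of the path in which the bonds change. Judged by how far the bond changes have come, the transition state is early.

At the transition state, which of the two new bonds has come further? S2-C5 and C8-C7 are about equally far along at the transition state.

Do C8-C7 and S2-C5 change together along the path, or one after the other? Along the path S2-C5 and C8-C7 change together. The path has a single stage.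

I check C8-C7 and S2-C5 again. 75% into the stretch of the path in which the bonds change, the electronic energy at B3LYP-D3(BJ)/def2-SVP in the gas phase stands at 22.7 kcal/mol below the complex of the two partners; C8-C7 is 1.75 Å long (bond order 0.94), S2-C5 is 2.08 Å long (0.94).

The point at 75% of that stretch is not the path's end: its energy stands 42.7 kcal/mol above the minimum at the product end of the path. The calculation finds a reaction energy in electronic energy between the minima at the two ends of the path at B3LYP-D3(BJ)/def2-SVP in the gas phase that comes to -65.4 kcal/mol. With the geometries unchanged, a better level, ωB97M-V/def2-TZVP, gives this step a reaction energy of -75.2 kcal/mol.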